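`C[C:1](=[O:7])/[CH:5]=[CH:6]\[O:2][C:8](=O)c1ccccc1F`

The question: how high is the barrier of the step below, and on what does the quoted figure depend?

As drawn on the left, C1 carries a methyl group and the carbonyl oxygen O7, C5 and C6 share a double bond, and C6 carries O2, the ester oxygen of a fluorobenzoyl group with its carbonyl carbon C8: `C[C:1](=[O:7])/[CH:5]=[CH:6]\[O:2][C:8](=O)c1ccccc1F>>C/[C:1]([O:7][C:8](=O)c1ccccc1F)=[CH:5]/[CH:6]=[O:2]`. On the right, O7 carries that acyl group, C1 and C5 share the double bond, and C6 and O2 form an aldehyde carbonyl. O7-C8 forms and O2-C8 breaks. C1-C5 rises to a double bond, C6-O2 rises to a double bond, O7-C1 drops to a single bond and C5-C6 drops to a single bond.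

The step drawn here, read from left to right, is a 1,5-shift of an acyl group between the two oxygens of an enol ester of a 1,3-dicarbonyl compound.

From the structures one would expect the neutral carbonyl oxygen O7 to be a weak nucleophile and the ester carbon C8 to be only moderately electrophilic. The forecaster pictured a tetrahedral arrangement at C8 with both oxygens partly bonded. It reasoned that the charge separation there would find no solvent to stabilise it in the gas phase. The forecaster concluded that this uncatalysed shift would be a demanding one. For the two ends, the forecaster reasoned that both sides were conjugated enol esters. The product should gain a methyl-bearing enol double bond, but it should trade a ketone carbonyl for a less stable aldehyde carbonyl. The forecaster judged that the carbonyl exchange would weigh slightly heavier and leave the step uphill.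

For the energies that now come, the level is ωB97M-V/def2-TZVP//B3LYP-D3(BJ)/def2-SVP in the gas phase and the energies are given in electronic energy, unless something else is named; a barrier is counted from the reactant at its lowest located minimum. The calculation arrives at a barrier in electronic energy above the reactant at its lowest located minimum at ωB97M-V/def2-TZVP//B3LYP-D3(BJ)/def2-SVP in the gas phase that comes to 17.7 kcal/mol. The blind forecast of 30.0 kcal/mol for the barrier in electronic energy above the reactant at its lowest located minimum at ωB97M-V/def2-TZVP//B3LYP-D3(BJ)/def2-SVP in the gas phase lies 12.3 kcal/mol over the calculated value.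

The path also has a starting point of its own. Counted from there, the step has a barrier in electronic energy above the minimum at the reactant end of the path at ωB97M-V/def2-TZVP//B3LYP-D3(BJ)/def2-SVP in the gas phase that comes to 14.3 kcal/mol.

The method is the next thing to vary. The barrier in electronic energy above the reactant at its lowest located minimum in the gas phase, always with the saddle point and the minima on both sides as optimised at B3LYP-D3(BJ)/def2-SVP, comes to 16.6 kcal/mol at B3LYP-D3(BJ)/def2-SVP, 17.0 kcal/mol at B3LYP-D3(BJ)/def2-TZVP, 18.7 kcal/mol at ωB97X-D/6-311+G(d,p), 18.7 kcal/mol at ωB97X-D/def2-SVP and 17.7 kcal/mol at ωB97M-V/def2-TZVP. Set against the level of the geometry, going from B3LYP-D3(BJ)/def2-SVP to B3LYP-D3(BJ)/def2-TZVP//B3LYP-D3(BJ)/def2-SVP, in electronic energy in the gas phase, moves the barrier, counted from the reactant at its lowest located minimum, by 0.4 kcal/mol, which counts as about the same. In the same comparison, going from B3LYP-D3(BJ)/def2-SVP to ωB97X-D/def2-SVP//B3LYP-D3(BJ)/def2-SVP, in electronic energy in the gas phase, raises the barrier, counted from the reactant at its lowest located minimum, by 2.1 kcal/mol. The remaining basis set completes the comparison: going from B3LYP-D3(BJ)/def2-SVP to ωB97X-D/6-311+G(d,p)//B3LYP-D3(BJ)/def2-SVP, in electronic energy in the gas phase, raises the barrier, counted from the reactant at its lowest located minimum, by 2.1 kcal/mol.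

The medium comes last. Going from the gas phase to a conductor-like polarizable continuum model of toluene at B3LYP-D3(BJ)/def2-SVP, in electronic energy, moves the barrier, counted from the reactant at its lowest located minimum, by 0.0 kcal/mol, which counts as about the same. Next, going from the gas phase to the SMD (solvation model based on density) continuum model of toluene at B3LYP-D3(BJ)/def2-SVP, in electronic energy, moves the barrier, counted from the reactant at its lowest located minimum, by 0.6 kcal/mol, which counts as about the same. For the other solvent, going from the gas phase to a conductor-like polarizable continuum model of acetonitrile at B3LYP-D3(BJ)/def2-SVP, in electronic energy, moves the barrier, counted from the reactant at its lowest located minimum, by 0.1 kcal/mol, which counts as about the same.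

What remains is where the step leads. The two sides show a 2.9 kcal/mol reaction energy in electronic energy between the separate, relaxed molecules of the two sides at ωB97M-V/def2-TZVP//B3LYP-D3(BJ)/def2-SVP in the gas phase. The blind forecast of 3.0 kcal/mol for the reaction energy in electronic energy between the separate, relaxed molecules of the two sides at ωB97M-V/def2-TZVP//B3LYP-D3(BJ)/def2-SVP in the gas phase lies 0.1 kcal/mol over the calculated value and counts as a hit. The path ends with a 0.3 kcal/mol reaction energy in electronic energy between the minima at the two ends of the path at ωB97M-V/def2-TZVP//B3LYP-D3(BJ)/def2-SVP in the gas phase. The geometry's own level gives a -0.4 kcal/mol reaction energy in electronic energy between the minima at the two ends of the path at B3LYP-D3(BJ)/def2-SVP in the gas phase.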